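`CC(=O)[CH:1]=[N+:7]=[N-:6].C[C:4](C)=[CH:2]C1CC1`

Start with what hangs on the reacting atoms. The diazo carbon C1 carries one hydrogen and an acetyl group, with N7 attached to it and N6 at the end of the chain. On the alkene, C4 carries two methyl groups, and C2 carries one hydrogen and a cyclopropyl ring. The reaction as drawn is `CC(=O)[CH:1]=[N+:7]=[N-:6].C[C:4](C)=[CH:2]C1CC1>>CC(=O)[C@H:1]1[N:7]=[N:6][C@@H:2](C2CC2)[C:4]1(C)C`.

The step drawn here, read from left to right, is a 1,3-dipolar cycloaddition of a diazo compound to an alkene.

Reading the drawing, two bonds form, C1-C4 and N6-C2. C1-N7 drops to a single bond, and C4-C2 drops to a single bond. The product has a new ring of five atoms: C1, N7, N6, C2 and C4. The acetyl group stays on C1, the two methyl groups stay on C4, and the cyclopropyl ring stays on C2.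

The saddle point and the minima on both sides were optimised at B3LYP-D3(BJ)/def2-SVP. At the saddle point the reacting atoms form a ring of five atoms, and the carbonyl group on C1 is s-trans. Every other level here is a single point on that set of geometries.

Before I plan around a step like this, I want two answers. How high is the climb where the geometries were made? And what number does each other level give for the same structures?

For what comes next, the level is B3LYP-D3(BJ)/def2-SVP in the gas phase, the energies are given in electronic energy and a barrier is counted from the separated molecules, unless something else is named. Starting where the geometries were made, the calculation finds a barrier of 17.7 kcal/mol at B3LYP-D3(BJ)/def2-SVP in the gas phase, in electronic energy, above the separated molecules. For the whole step, from the two molecules to the ring, it has a -23.8 kcal/mol reaction energy at B3LYP-D3(BJ)/def2-SVP in the gas phase, in electronic energy, between the separate, relaxed molecules of the two sides.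

Now take the dispersion term away and leave the basis set alone. That single point comes to a barrier of 28.7 kcal/mol at B3LYP/def2-SVP//B3LYP-D3(BJ)/def2-SVP in the gas phase, in electronic energy, above the separated molecules. The step as a whole then stands at a -13.7 kcal/mol reaction energy at B3LYP/def2-SVP//B3LYP-D3(BJ)/def2-SVP in the gas phase, in electronic energy, between the separate, relaxed molecules of the two sides. As for the term itself, at B3LYP-D3(BJ)/def2-SVP, in electronic energy, the D3(BJ) dispersion term lowers the barrier, counted from the separated molecules, by 11.0 kcal/mol.

Next, keep the functional and change the basis set. This single point gives a barrier of 27.6 kcal/mol at B3LYP/6-31G(d)//B3LYP-D3(BJ)/def2-SVP in the gas phase, in electronic energy, above the separated molecules. For the whole step it has a -15.9 kcal/mol reaction energy at B3LYP/6-31G(d)//B3LYP-D3(BJ)/def2-SVP in the gas phase, in electronic energy, between the separate, relaxed molecules of the two sides. Set against B3LYP-D3(BJ)/def2-SVP, B3LYP/6-31G(d)//B3LYP-D3(BJ)/def2-SVP raises the barrier, counted from the separated molecules, by 9.9 kcal/mol; both barriers are in electronic energy in the gas phase.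

One more single point remains, with another functional and another basis set. Here the climb comes out as a barrier of 24.4 kcal/mol at M06-2X/def2-TZVP//B3LYP-D3(BJ)/def2-SVP in the gas phase, in electronic energy, above the separated molecules. The whole step stands at a -26.2 kcal/mol reaction energy at M06-2X/def2-TZVP//B3LYP-D3(BJ)/def2-SVP in the gas phase, in electronic energy, between the separate, relaxed molecules of the two sides. Set against B3LYP-D3(BJ)/def2-SVP, M06-2X/def2-TZVP//B3LYP-D3(BJ)/def2-SVP raises the barrier, counted from the separated molecules, by 6.7 kcal/mol; both barriers are in electronic energy in the gas phase.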